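`CC(=O)[N-:7]/[N+:1](C)=[N:5]/C(F)(F)F.Cl[C:2]#[CH:4]>>CC(=O)[N:7]1[N:1](C)[N:5](C(F)(F)F)[C:2](Cl)=[CH:4]1`

`CC(=O)[N-:7]/[N+:1](C)=[N:5]/C(F)F.Cl[C:2]#[CH:4]>>CC(=O)[N:7]1[N:1](C)[N:5](C(F)F)[C:2](Cl)=[CH:4]1`

Taken from left to right as drawn, the one reaction is a 1,3-dipolar cycloaddition of an azimine to an alkyne and so is the other.

The single change between the two structures is the group on N5: the trifluoromethyl member carries a trifluoromethyl group there, the difluoromethyl member a difluoromethyl group, in which a hydrogen atom stands in place of one fluorine atom. On the left-hand side of each reaction stand two molecules. One is the azimine, an open chain of N7, N1 and N5, with an acetyl group on N7, a methyl group on N1, a formal negative charge on N7 and a formal positive charge on N1. The other, the same in both members, is an alkyne with chlorine on C2 and hydrogen on C4. On the right-hand side stands one molecule, a neutral ring of five atoms: N7, N1, N5, C2 and C4. Two new bonds close this ring, N5-C2 and N7-C4. N5-N1, drawn double on the left-hand side, drops to a single bond. C2-C4, a triple bond on the left-hand side, is a double bond on the right-hand side. The changed group sits directly on N5, an atom whose bonds change, on both sides: in the azimine at the end of the chain, in the product on the ring atom joined to N1 and C2.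

Neither the kind of energy nor the level changes: each number is an electronic reaction energy at B3LYP-D3(BJ)/def2-SVP; a difference of 1.0 kcal/mol or less is too close to call; above that, the lower reaction energy is the more negative or less positive one; one definition serves both members: right-hand side less left-hand side, taken between the separate, relaxed molecules of the two sides; the four numbers rest on the structures optimised in the gas phase. In the gas phase the trifluoromethyl member shows a reaction energy of -69.8 kcal/mol, the difluoromethyl member one of -71.0 kcal/mol: a difference of 1.2 kcal/mol, and the difluoromethyl member lies lower. In a conductor-like polarizable continuum model of toluene the reaction energy of the trifluoromethyl member is -68.7 kcal/mol and that of the difluoromethyl member -69.3 kcal/mol, 0.6 kcal/mol from each other: no lower member is named. The difference, the difluoromethyl member's reaction energy less the trifluoromethyl member's, is itself a reaction energy: that of a formal exchange, the difluoromethyl member's reaction run forwards and the trifluoromethyl member's run backwards. Putting the conductor-like model of toluene in place of the gas phase shifts the trifluoromethyl member's reaction energy by +1.1 kcal/mol and the difluoromethyl member's by +1.7 kcal/mol; that takes the difference from -1.2 kcal/mol to -0.6 kcal/mol: a change of 0.6 kcal/mol. For this class the count runs over 570 pairs, which draw on 377 reactions: this change of medium shifts a reaction energy by 3.7 kcal/mol and the difference within a pair by 0.8 kcal/mol, median sizes; in eight pairs out of ten the difference changes by at most 1.7 kcal/mol; for the 447 pairs that can be ranked in the gas phase, the ranking in the conductor-like model of toluene is the same in 423, reversed in none and too close to call in 24; this pair was itself counted. If the pair is a new one of this class, no correction is applied: the difference in the gas phase is taken over in the conductor-like model of toluene, and eight times out of ten that misses by 1.7 kcal/mol or less; the ranking is kept in 423 of 447 ranked pairs; one reaction energy alone shifts by 3.7 kcal/mol in the median, at least double the 0.8 kcal/mol of a difference; the accuracy of the continuum model is not what these counts test. This pair's own difference changes by 0.6 kcal/mol between the two settings, within the rule's 1.7 kcal/mol; the ranking that can be given in the gas phase, with the difluoromethyl member lower, is too close to call in the conductor-like model of toluene.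

How often such an estimate holds was counted on some computed cases of the class; for further cases it may hold less often.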